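Start with the drawing, `[CH:1]#[N+:8][CH2-:9].NC(=O)[CH:3]=[CH2:6]>>NC(=O)[C@H:3]1[CH2:9][N:8]=[CH:1][CH2:6]1`, and look at what sits at the reacting atoms. The step drawn here, read from left to right, is a 1,3-dipolar cycloaddition of a nitrile ylide to an alkene. What do you see on the left? The nitrile ylide `[CH:1]#[N+:8][CH2-:9]` carries a hydrogen on C1, at the end of its triple bond; N8 bears the formal plus charge, and C9, a methylene end, bears the formal minus charge. And the alkene `[CH2:6]=[CH:3]C(N)=O`? Its double bond joins C6, a methylene end, to C3, and C3 carries the amide group. Which bonds are new on the right? Two bonds form, C1-C6 and C9-C3. What is gone? No bond is lost outright: C6-C3 drops to a single bond, and the carbon-nitrogen triple bond at N8 stands as a double bond on the product side. The product `NC(=O)[C@@H:3]1[CH2:6][CH:1]=[N:8][CH2:9]1` is a five-membered ring of four carbons and one nitrogen, with no formal charge left. You will also find that C3 is a stereocentre on that side. A reaction energy here is the product side's energy less the reactant side's, taken between the separate, relaxed molecules of the two sides; geometries, harmonic frequencies and energies are all computed at B3LYP-D3(BJ)/def2-SVP in the gas phase; in this class two molecules become one; 298.15 K, every species an ideal gas at 1 atm. This step's reaction energy is -70.6 kcal/mol in electronic energy and -52.2 kcal/mol in free energy: a correction of +18.4 kcal/mol. Two molecules end as one, so free motion has turned into vibration: the entropy term alone comes to +13.6 kcal/mol; zero-point energy and thermal enthalpy make up the other +4.8 kcal/mol of the correction. Over 22,021 computed steps of every class in which two molecules become one (up to 28 non-hydrogen atoms), the correction has a median of +18.1 kcal/mol, and four in five lie between +16.1 kcal/mol and +19.7 kcal/mol; so a step of no known class is estimated by its electronic reaction energy plus 18.1 kcal/mol, with 2.0 kcal/mol as the margin. That margin comes from the classes counted, most of them cycloadditions, and does not hold for every class: many steps that join two molecules add only about 15 kcal/mol. The 262 steps counted for this class have their median correction at +19.4 kcal/mol, and four in five of the corrections lie between +18.3 kcal/mol and +20.3 kcal/mol; the step told here stands inside that range. To estimate the reaction energy in free energy of a further step of this class, add 19.4 kcal/mol to its electronic reaction energy and allow 1.1 kcal/mol, that range's farthest reach from its median; the two margins come from how far the corrections scatter; the error of the level itself is in neither. For this step the count of molecules alone leads to -52.5 kcal/mol, the calculation to -52.2 kcal/mol: a gap of 0.3 kcal/mol, inside the count's margin of 2.0 kcal/mol. Worked with the class's median, -70.6 kcal/mol plus 19.4 kcal/mol comes to -51.2 kcal/mol, 1.0 kcal/mol from the computed -52.2 kcal/mol, inside the class's margin of 1.1 kcal/mol; here the coarser rule comes nearer.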